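The bonds to make and break can be read off the labels of `C[N:8](C)/[C:2](N)=[N:5]\[CH:3](C)N>>C[N:8](C)[CH:3](C)N.N[C:2]#[N:5]`. The steps classed with this one are steps that start from one molecule, taken from a public data set and computed anew; they share one pattern of bonds with it: a carbon-nitrogen bond forms, two carbon-nitrogen bonds break and a carbon-nitrogen double bond becomes a triple bond. Membership goes by the changing bonds and by which of them share an atom, not by what else the molecule bears; the largest member has 9 non-hydrogen atoms. C3-N8 has to be made; C3-N5 and N8-C2 have to be broken. The starting material is one open-chain molecule, a guanidine. C2 is its central carbon, with a double bond to N5, a single bond to N8 and a single bond to an amino group. N8 is a dimethylamino nitrogen, bearing two methyl groups as well as C2. N5 is joined to C3, and C3 carries one hydrogen, one methyl group and one amino group. As drawn, N8 and C3 stand on the same side of the C2-N5 double bond. At the saddle point the reacting atoms C3, N5, C2 and N8 form a ring of four atoms. C2-N5 rises to a triple bond, and the one molecule becomes two. One is cyanamide, with N5 now bound to C2 alone and C2 bearing the amino group. The other has the new C3-N8 bond: C3 now bears two nitrogens, the amino group and the dimethylamino group, on a carbon that also carries the methyl group and the hydrogen. In this class one molecule passes through the saddle point; its barriers here are measured from the minimum at the reactant end of the path, at B3LYP-D3(BJ)/def2-SVP, gas phase, on that level's own geometries and harmonic frequencies. No vibration is ever at rest; what all of them keep at absolute zero is the zero-point energy, and its change enters the barrier. The electronic barrier of this step, 73.0 kcal/mol, becomes 70.1 kcal/mol with zero-point energy: the correction amounts to -2.9 kcal/mol. 36 steps counted for the class: a median correction of -2.2 kcal/mol, four in five between -2.9 kcal/mol and -1.9 kcal/mol; this step's correction lies at the lower end of that range. Taking 2.2 kcal/mol off the electronic barrier of each of these steps gave the one with zero-point energy to within 0.7 kcal/mol in at least four cases in five: the margin to keep. Tried on this step: 73.0 kcal/mol with 2.2 kcal/mol taken off comes to 70.8 kcal/mol; the calculation gives 70.1 kcal/mol: 0.7 kcal/mol off, inside the margin.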